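`Cl[C:5]1=[CH:2][CH:8]=[CH:9]C1.c1coc([CH:6]=[O:4])n1`

Chlorine sits on C5 of `Cl[C:5]1=[CH:2][CH:8]=[CH:9]C1`, at one end of the conjugated carbons C5, C2, C8 and C9, and a methylene group joins C5 to the other end, C9. In `c1coc([CH:6]=[O:4])n1`, the aldehyde carbon C6 carries an oxazole ring and is double-bonded to O4. The whole step is `Cl[C:5]1=[CH:2][CH:8]=[CH:9]C1.c1coc([CH:6]=[O:4])n1>>Cl[C@:5]12C[C@H:9]([CH:8]=[CH:2]1)[O:4][C@H:6]2c1ncco1`. The step drawn here, read from left to right, is a hetero-Diels-Alder reaction of a diene with a heterodienophile. Two bonds form, C5-C6 and C9-O4. C2-C8 gains double-bond character, while C5-C2, C8-C9 and C6-O4 each drop to a single bond. At the transition state the reacting atoms form a ring of six atoms, and the path is the exo one.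

The forecaster reasoned that a carbonyl partner without a Lewis acid would be sluggish next to an alkene. It expected a barrier above that of a simple all-carbon case. A diene already held in the reactive geometry should keep the barrier in check. The quaternary bridgehead forming at C5 should add to it. The forecaster argued that giving up a strong carbon-oxygen double bond should return less energy than an all-carbon cycloaddition would. It also reasoned that conjugation between the carbonyl and its ring would be lost. The forecaster concluded that the step would be moderately downhill.

For the energies that come next, unless something else is named, an energy here is an electronic energy at ωB97M-V/def2-TZVP on geometries from B3LYP-D3(BJ)/def2-SVP in the gas phase and a barrier is counted from the separated molecules. The calculation puts the saddle point at a barrier of 18.5 kcal/mol at ωB97M-V/def2-TZVP//B3LYP-D3(BJ)/def2-SVP in the gas phase, in electronic energy, above the separated molecules. On the height of the climb, the blind forecast of 24.0 kcal/mol for the barrier in electronic energy above the separated molecules at ωB97M-V/def2-TZVP//B3LYP-D3(BJ)/def2-SVP in the gas phase came out 5.5 kcal/mol too high.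

Zero-point energy gives a barrier of 20.2 kcal/mol at ωB97M-V/def2-TZVP//B3LYP-D3(BJ)/def2-SVP in the gas phase, in electronic energy with zero-point energy, above the separated molecules. Enthalpy comes to a barrier of 19.5 kcal/mol at ωB97M-V/def2-TZVP//B3LYP-D3(BJ)/def2-SVP in the gas phase, in enthalpy, above the separated molecules. Free energy in its harmonic form comes out as a barrier of 33.9 kcal/mol at ωB97M-V/def2-TZVP//B3LYP-D3(BJ)/def2-SVP in the gas phase, in free energy (harmonic, 1 atm), above the separated molecules. Treating the low modes after Grimme gives a barrier of 34.4 kcal/mol at ωB97M-V/def2-TZVP//B3LYP-D3(BJ)/def2-SVP in the gas phase, in free energy (low modes after Grimme, 1 atm), above the separated molecules. The standard state of a free energy of dissolved species is the reference concentration at which each species is taken to be present, conventionally the molar one. With that state, the two treatments give a barrier of 32.0 kcal/mol at ωB97M-V/def2-TZVP//B3LYP-D3(BJ)/def2-SVP in the gas phase, in free energy (harmonic, 1 M), above the separated molecules and a barrier of 32.5 kcal/mol at ωB97M-V/def2-TZVP//B3LYP-D3(BJ)/def2-SVP in the gas phase, in free energy (low modes after Grimme, 1 M), above the separated molecules.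

The level of theory is the next thing to vary: one set of structures, the saddle point and the minima on both sides as optimised at B3LYP-D3(BJ)/def2-SVP, gives a barrier in electronic energy above the separated molecules in the gas phase of 14.6 kcal/mol at B3LYP-D3(BJ)/def2-SVP, 11.6 kcal/mol at PBE0-D3(BJ)/def2-SVP, 15.7 kcal/mol at PBE0-D3(BJ)/def2-TZVP, 20.3 kcal/mol at ωB97X-D/6-311+G(d,p) and 18.5 kcal/mol at ωB97M-V/def2-TZVP. Two gaps can be named. With B3LYP-D3(BJ)/def2-SVP as the reference, PBE0-D3(BJ)/def2-SVP//B3LYP-D3(BJ)/def2-SVP gives a barrier, counted from the separated molecules, that is 3.0 kcal/mol lower, in electronic energy in the gas phase. By the same comparison, with B3LYP-D3(BJ)/def2-SVP as the reference, ωB97X-D/6-311+G(d,p)//B3LYP-D3(BJ)/def2-SVP gives a barrier, counted from the separated molecules, that is 5.7 kcal/mol higher, in electronic energy in the gas phase.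

Continuum media come last, for two solvents with two models each. With the first solvent, going from the gas phase to a conductor-like polarizable continuum model of acetonitrile at B3LYP-D3(BJ)/def2-SVP, in electronic energy, moves the barrier, counted from the separated molecules, by 0.7 kcal/mol: the two values count as about the same. For that same solvent, going from the gas phase to the SMD (solvation model based on density) continuum model of acetonitrile at B3LYP-D3(BJ)/def2-SVP, in electronic energy, raises the barrier, counted from the separated molecules, by 1.1 kcal/mol. With the second solvent, going from the gas phase to a conductor-like polarizable continuum model of toluene at B3LYP-D3(BJ)/def2-SVP, in electronic energy, moves the barrier, counted from the separated molecules, by 0.4 kcal/mol: the two values count as about the same. For that solvent too, going from the gas phase to the SMD (solvation model based on density) continuum model of toluene at B3LYP-D3(BJ)/def2-SVP, in electronic energy, raises the barrier, counted from the separated molecules, by 1.3 kcal/mol.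

The step delivers a reaction energy of -13.1 kcal/mol at ωB97M-V/def2-TZVP//B3LYP-D3(BJ)/def2-SVP in the gas phase, in electronic energy, between the separate, relaxed molecules of the two sides. The blind forecast of -14.0 kcal/mol for the reaction energy in electronic energy between the separate, relaxed molecules of the two sides at ωB97M-V/def2-TZVP//B3LYP-D3(BJ)/def2-SVP in the gas phase came out 0.9 kcal/mol too low, which counts as a hit. The path spans a reaction energy of -8.7 kcal/mol at ωB97M-V/def2-TZVP//B3LYP-D3(BJ)/def2-SVP in the gas phase, in electronic energy, between the minima at the two ends of the path. The same path shows a reaction energy of -1.9 kcal/mol at B3LYP-D3(BJ)/def2-SVP in the gas phase, in electronic energy, between the minima at the two ends of the path.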